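`[N-:3]=[N+:6]=[O:7].C[C:2]#[C:9]c1ccoc1`

Which bonds have to be made and broken among the labelled atoms N3, N6, O7, C2 and C9 in `[N-:3]=[N+:6]=[O:7].C[C:2]#[C:9]c1ccoc1>>C[c:2]1[o:7][n:6][n:3][c:9]1-c1ccoc1`?

The step drawn here, read from left to right, is a 1,3-dipolar cycloaddition of nitrous oxide to an alkyne.

Two bonds form: O7-C2 and N3-C9. None breaks outright. O7-N6, a double bond in nitrous oxide as drawn, drops to a single bond in the product, and C2-C9, the triple bond of the alkyne, becomes a ring bond there.

What are the two molecules? Nitrous oxide is a chain of three atoms, N3, N6 and O7, with the formal negative charge on the end atom N3 and the formal positive charge on the middle atom N6. The alkyne is an open chain of a methyl group, the C2-C9 triple bond and a furan ring.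

What sits at the atoms that bond? C2 carries the methyl group. C9 carries the furan ring, through a ring carbon one carbon away from the ring oxygen. N3 and O7 carry no substituent.

What ring does the product contain? It runs C2, O7, N6, N3, C9 and back to C2: five atoms, namely one oxygen, two nitrogens and two carbons.

The structures are the gas-phase ones throughout, and a solvent model is laid on them in single-point calculations; as its zero a barrier has the separated molecules; barriers are told in electronic energy, at B3LYP-D3(BJ)/def2-SVP.

The barrier of this step is 23.6 kcal/mol in the gas phase, 25.6 kcal/mol in a conductor-like polarizable continuum model of acetonitrile; the shift with the change of medium is +2.0 kcal/mol.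

Across the 99 steps counted in this class, a median shift of +1.7 kcal/mol is found, and a span of +1.3 kcal/mol to +2.3 kcal/mol for eight of ten; this step, itself counted, lies within that span.

For a further step that belongs to this class, the class's rule gives that step's barrier in the conductor-like model of acetonitrile as the one in the gas phase plus 1.7 kcal/mol, plus or minus 0.6 kcal/mol, the farthest that the span runs from its median; what the margin covers is the shift's spread among the counted steps, not a model's error.

With this step's own numbers the rule reads 23.6 kcal/mol plus 1.7 kcal/mol, or 25.3 kcal/mol; computed in the conductor-like model of acetonitrile, the barrier is 25.6 kcal/mol, and that leaves 0.3 kcal/mol, inside the margin; the barrier in the gas phase, left as it is, lies 2.0 kcal/mol from the value computed in the conductor-like model of acetonitrile.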